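In `CCCS(=O)(=O)[N:3]=[S:8](CC)[CH2:9][CH3:4]>>CCCS(=O)(=O)[NH:3][S:8]CC.[CH2:9]=[CH2:4]` you have to make H4-N3 and break H4-C4 and C9-S8.

The step drawn here, read from left to right, is a syn elimination of a sulfilimine over five centres, the nitrogen taking the beta hydrogen, giving an alkene and a sulfenamide.

What do you have on the left? One molecule, `CCCS(=O)(=O)[N:3]=[S:8](CC)[CH2:9][CH3:4]`, the sulfilimine. Its sulfur S8 carries two ethyl groups and is drawn with a double bond to N3. N3 carries a propylsulfonyl group as its only other substituent. Which ethyl group takes part? The one made of C9 and C4: C9 is its methylene carbon, bound to S8, and C4 is its methyl carbon, which holds H4 among its three hydrogens.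

What do you have on the right? Two molecules. One is the sulfenamide `CCCS(=O)(=O)[NH:3][S:8]CC`. There N3 holds the former H4, the propylsulfonyl group and S8, the sulfur now joined to it by a single bond and carrying one ethyl group. The other is ethene, `[CH2:9]=[CH2:4]`, built from C9 and C4. Which atom moves between the two sides? H4 passes from C4 to N3. And what becomes of the two carbons you have freed? C4-C9 rises to a double bond.

Each reaction energy is taken between the separate, relaxed molecules of the two sides; the geometries come from B3LYP-D3(BJ)/def2-SVP and stay the same at both levels; all energies are electronic energies in the gas phase.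

From B3LYP-D3(BJ)/def2-SVP to ωB97M-V/def2-TZVP this step's reaction energy goes from 5.1 kcal/mol to 7.4 kcal/mol; the shift is +2.3 kcal/mol.

Within the class, over 95 counted steps, the same change of level shifts the reaction energy by +4.6 kcal/mol in the median, by +3.8 kcal/mol to +5.8 kcal/mol in eight of ten; among those counted, this step lies under that span.

As to a further step of the class, add 4.6 kcal/mol to the value at B3LYP-D3(BJ)/def2-SVP, and the result estimates that step's reaction energy at ωB97M-V/def2-TZVP, allowing 1.2 kcal/mol, that span's farthest reach from its median; it is the shift's spread that the margin measures: how near either level comes to the true value is another matter.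

This step by the rule: 5.1 kcal/mol plus 4.6 kcal/mol comes to 9.7 kcal/mol, against 7.4 kcal/mol at ωB97M-V/def2-TZVP, a gap of 2.3 kcal/mol, outside the margin; taken over unchanged, the value at B3LYP-D3(BJ)/def2-SVP would lie just as far, 2.3 kcal/mol, from the one at ωB97M-V/def2-TZVP.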